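Reading the drawings first. Both molecules share one core: a three-membered ring of one carbon and two nitrogens, with a chlorine on the ring carbon and a methylene group as that carbon's other neighbour. The trifluoroacetyl member is `O=C(CC1(Cl)N=N1)C(F)(F)F`, and the trifluoromethoxy member is `FC(F)(F)OCC1(Cl)N=N1`. Labelled and written out with their products, the two reactions are `O=C(C[C@@:4]1([Cl:8])[N:5]=[N:7]1)C(F)(F)F>>O=C(C[C:4][Cl:8])C(F)(F)F.[N:5]#[N:7]` and `FC(F)(F)OC[C@@:4]1([Cl:8])[N:5]=[N:7]1>>FC(F)(F)OC[C:4][Cl:8].[N:5]#[N:7]`.

In both, C4 is the ring carbon, N5 and N7 are the ring nitrogens, and Cl8 is the chlorine. C4-N5 and C4-N7 break, two bonds in all, and the nitrogens leave as dinitrogen. C4 keeps its chlorine and its methylene neighbour, and ends as a carbene carbon.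

The one change is the group on that methylene: trifluoroacetyl, attached through its carbonyl carbon, or trifluoromethoxy, attached through its oxygen. Neither group sits on an atom that loses a bond. Each has the methylene carbon between it and C4.

Open questions for later me. Does swapping the group move the barrier, and by how much? At the transition state, how do C4-N5 and C4-N7 compare within each member, and how do the two members compare with each other? Where does each step end?

Energy convention for these notes: unless something else is named, an energy here is an electronic energy at ωB97M-V/def2-TZVP on geometries from B3LYP-D3(BJ)/def2-SVP in the gas phase, and a barrier is counted from the reactant at its lowest located minimum. On the barrier question, from the trifluoromethoxy member to the trifluoroacetyl member the barrier in electronic energy above the reactant at its lowest located minimum at ωB97M-V/def2-TZVP//B3LYP-D3(BJ)/def2-SVP in the gas phase goes up by 4.4 kcal/mol, from 31.4 kcal/mol to 35.8 kcal/mol.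

Now the two saddle points. Both breaking bonds start at C4, the atom joined to the methylene, so I take C4-N7 and C4-N5 as a pair. One more convention for what comes: by bond order is meant the Wiberg bond order in the IAO basis, at B3LYP-D3(BJ)/def2-SVP.

Trifluoroacetyl member to start with. C4-N7 at the transition state of the trifluoroacetyl member, 1.75 Å, is shorter than C4-N5, 2.07 Å. Turning to the trifluoromethoxy member, C4-N5 at the transition state of the trifluoromethoxy member, 2.06 Å, is longer than C4-N7, 1.76 Å. Across the pair, the two members are about the same in the C4-N5 distance, the C4-N7 distance, the mean share of their change in bond order that the two breaking bonds have made and the synchronicity, all at the transition state. As for the position of the saddle point along the path, the transition state is central in both members.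

Then the far end of the step, with the carbene and dinitrogen pulled apart as separate molecules. The reaction energy in electronic energy between the separate, relaxed molecules of the two sides at ωB97M-V/def2-TZVP//B3LYP-D3(BJ)/def2-SVP in the gas phase for the trifluoromethoxy member, 5.5 kcal/mol, is lower than that for the trifluoroacetyl member, 8.8 kcal/mol.

One further look at the barriers, this time from the geometry calculations themselves: the barrier in electronic energy above the reactant at its lowest located minimum at B3LYP-D3(BJ)/def2-SVP in the gas phase for the trifluoromethoxy member, 31.8 kcal/mol, is lower than that for the trifluoroacetyl member, 34.1 kcal/mol.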